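Start at the reactant end of the path, before any bond has started to change, with this molecule: `CCO[C:9]1=[CH:6][C@@:2](C)([C:7](=O)OC)[CH:5]=[CH:3]1`. At the other end of the path stands `CCO[C:9]1=[CH:3][CH:5]=[C:2](C)[C@@H:6]1[C:7](=O)OC`. The step drawn here, read from left to right, is a [1,5]-sigmatropic shift of an acyl group around a cyclopentadiene ring.

Take the reactant atom by atom. Its ring has five carbons, running C9, C6, C2, C5, C3 and back to C9. C6-C9 and C3-C5 are drawn as double bonds, and C2 is the one ring carbon with no double bond. C2 carries four carbon neighbours: C6 and C5 in the ring, a methyl group, and C7. As drawn, C2 is a stereocentre. C7 is the carbonyl carbon of an ester group, with one oxygen doubly bonded and a methoxy oxygen singly bonded, and it is the atom that ties that group to the ring. C9 carries an ethoxy group through its oxygen. C6, C5 and C3 each carry one hydrogen. C6 lies between C2 and C9, so the carbon that receives the ester group stands right next to the carbon with the ethoxy group.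

Now the change. The ester group travels as one unit from C2 to its ring neighbour C6, and C7 is the atom that changes partners. The C7-C6 bond forms. The C7-C2 bond breaks. That makes one bond formed and one broken, both at C7. The double bonds of the ring shift in the same step. C2-C5 rises to a double bond. C9-C3 rises to a double bond. C6-C9 drops to a single bond. C3-C5 drops to a single bond.

Read the product the same way. The ring still has five carbons, now with its double bonds at C2-C5 and C9-C3. C6 holds its hydrogen, the ester group through C7, and the ring neighbours C2 and C9, and as drawn it is now the stereocentre. C5 and C3 each still carry one hydrogen. The ethoxy group on C9 and the methyl group on C2 keep their places at both ends of the path.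

Energies are electronic, at B3LYP-D3(BJ)/def2-SVP in the gas phase, counted from the minimum at the reactant end of the path; how far a bond has come means the share made of its change in Wiberg bond order between the path's two ends. 26.5 kcal/mol up to the saddle point, -6.4 kcal/mol from end to end of the path. The saddle point has C7-C6 at 1.81 Å (bond order 0.48) and C7-C2 at 1.81 Å (bond order 0.50). 49%: so far, on the mean, the two forming and breaking bonds have come at the saddle point; over 184 steps of the class, computed alike, the median is 49%, and the middle eight tenths run from 48% to 52%: this step lies at that median. These steps split at their median reaction energy, -2.7 kcal/mol: the half with the lower reaction energies has its saddle points at a median of 49%, the other half at 50%: within a point of each other: in this class the two halves do not part; this step is of the half with the lower reaction energies. Beside two other classes computed alike, from the most downhill on, each with its median reaction energy and the median of how far the bonds have come at its saddle points: 204 steps of the kind a 1,3-dipolar cycloaddition of an azide to an alkyne: -66.6 kcal/mol, 22%; 44 steps of the kind an uncatalysed four-centre hydrosilylation of carbon dioxide: -12.1 kcal/mol, 49%; this step's own class, 184 steps: -2.7 kcal/mol, 49%. On a next step of this step's class allow for 3 points to either side of the class's median: eight of ten or more of its steps lie within that.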